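In `Fc1ccccc1[C:5]#[CH:9].C[S:3][OH:7]>>C[S@:3](/[CH:9]=[CH:5]/c1ccccc1F)=[O:7]`, C9 is the terminal carbon of the triple bond and carries one hydrogen. Its neighbour C5 carries an aromatic ring, and the fluorine of that ring stands on the ring carbon directly next to the point of attachment. The other molecule is methanesulfenic acid: its sulfur, S3, bears a methyl group and the oxygen O7, and O7 bears the hydrogen H7. The terminal carbon of the alkyne faces a sulfur with a methyl group on it, and the carbon with the aromatic ring faces the hydrogen of the acid. In this step O7-H7 breaks, H7 goes to the ring-bearing carbon as C5-H7 forms, and the sulfur goes to the terminal carbon as C9-S3 forms. The product is a vinyl sulfoxide. The link between C5 and C9 is drawn there as a double bond, with S3 and the aromatic ring on opposite sides of it; C5 now bears the former H7, C9 now bears S3, and O7, with no hydrogen left on it, is drawn doubly bound to the sulfur.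
This reaction's class has a card (the numbers of one class's reactions, counted together), which rests on 43 reactions of our own computing; each is, as drawn, a syn addition of a sulfenic acid to an alkyne over five centres, giving the vinyl sulfoxide; they all pair a terminal alkyne with methanesulfenic acid or another sulfenic acid; the card takes, of each reaction, the path that forms the new stereogenic double bond in the (E) form. From member to member of the card the group on the triple bond and the group on the sulfur of a sulfenic acid change; as drawn they differ in nothing else. The level is ωB97M-V/def2-TZVP//B3LYP-D3(BJ)/def2-SVP in the gas phase, the energies are electronic, and a barrier counts from the separated molecules. Eight of ten barriers of the card lie between 9.9 kcal/mol and 17.8 kcal/mol; the median is 14.5 kcal/mol. Tried on its own members, each left out in turn, the median of the others misses the calculated barrier by 2.6 kcal/mol on the mean; 42% of these estimates lie within two kcal/mol. Made without this reaction, the estimate is 14.6 kcal/mol. The barrier that the calculation finds for this reaction is 14.2 kcal/mol. Held against the range that eight in ten of the card's barriers fill, this barrier lies inside it. By 0.4 kcal/mol the estimate is too high: a miss smaller than the card's mean error, 2.6 kcal/mol. At the saddle point, for C5-H7 the card's middle eight tenths run from 1.41 Å to 1.57 Å, the card's estimate is 1.49 Å, the calculated length 1.52 Å; for C9-S3 the card's middle eight tenths run from 2.28 Å to 2.38 Å, the card's estimate is 2.33 Å, the calculated length 2.30 Å; for O7-H7 the card's middle eight tenths run from 1.09 Å to 1.19 Å, the card's estimate is 1.14 Å, the calculated length 1.12 Å.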